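Which groups sit on or next to the reacting atoms in `C[C:7](=[O:4])/[CH:6]=[C:1](/c1cccnc1)[CH3:5]>>C/[C:7]([OH:4])=[CH:6]/[C:1](c1cccnc1)=[CH2:5]`? As drawn, from left to right, this step is a [1,5] sigmatropic shift of hydrogen from a methyl group, cis to the carbonyl group, to the oxygen of an enone or enal, giving a dienol.

What does the reactant carry at those atoms? It is an enone. C7 is the ketone carbon: it holds O4 by a double bond, and it also bears a methyl group and C6. C6 bears one hydrogen and is joined by a double bond to C1. C1 carries the methyl group C5, of which H5 is one hydrogen, and a pyridine ring, attached through a ring carbon one atom removed from the ring nitrogen.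

What is the molecule on the other side? It is the dienol, an isomer of the enone. O4 is now a hydroxyl oxygen on C7, and C5 is a methylene end on C1, with two hydrogens.

Which bonds are new, and which are gone? The chain between the two ends of the shift runs O4, C7, C6, C1, C5. H5-O4 forms and H5-C5 breaks: H5 passes from C5 to O4. C5-C1 rises to a double bond, and C6-C7 rises to a double bond. C1-C6 drops to a single bond, and C7-O4 drops to a single bond.

The geometries come from B3LYP-D3(BJ)/def2-SVP and stay the same at both levels; a reaction energy is the difference between the reactant and the product, each at its lowest located minimum; all energies are electronic energies in the gas phase. For this step the calculation gives a reaction energy of 7.5 kcal/mol at M06-2X/def2-TZVP and of 9.4 kcal/mol at ωB97M-V/def2-TZVP, a shift of +1.9 kcal/mol. Over 153 counted steps of this class, the median shift is +1.8 kcal/mol, with eight of ten between +1.5 kcal/mol and +2.0 kcal/mol; this step, one of those counted, lies inside that span. As to a further step of the class, add 1.8 kcal/mol to its reaction energy at M06-2X/def2-TZVP to estimate the one at ωB97M-V/def2-TZVP, usually to within 0.3 kcal/mol, as far as that span reaches from the median; the margin is on the shift between the two levels alone, not on how accurate either level is. This step by the rule: 7.5 kcal/mol plus 1.8 kcal/mol comes to 9.3 kcal/mol, where ωB97M-V/def2-TZVP gives 9.4 kcal/mol, a gap of 0.1 kcal/mol, inside the margin.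

How often such an estimate holds was counted on some computed cases of the class; for further cases it may hold less often.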